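The forecaster could see the two drawn structures, the list of bonds that change, and the level and medium of the calculation. It could see no energy, no length and no bond order. The structures themselves say the following: partner A is `[CH:1]#[N+:9][NH-:3]`, which bears C1, N3 and N9, and partner B is `[CH2:8]=[CH:5]NC(C)=O`, which bears C5 and C8. In partner A the carbon C1 is drawn with a triple bond to N9, N9 carries a formal positive charge, and N3 carries a formal negative charge and one hydrogen. In partner B the carbon C5 bears the nitrogen of the acetamido group, while C8 is the unsubstituted methylene end of the double bond. In the product a ring of five atoms has closed. C1-C8 forms and N3-C5 forms. C1-N9 drops to a double bond and C8-C5 drops to a single bond. The acetamido group ends up on the ring carbon next to the ring nitrogen N3.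

From these structures the forecaster reasoned that the acetamido nitrogen would push electron density into the double bond. It reasoned that C8 should therefore be the nucleophilic end of partner B. On partner A the forecaster judged C1 to be the electrophilic terminus, and it judged N3 to be the nucleophilic one. The forecaster thought that the attack of C8 on C1 would be the leading interaction, so that the carbon-carbon contact should be the tighter of the two at the saddle point. The nitrogen-carbon contact was expected to remain the longer one and to close as the ring finishes. For the barrier the forecaster argued that a dipole of this type would need little distortion. It also argued that the substituent on the double bond should narrow the frontier-orbital gap, so that the climb from the complex was expected to stay small. The forecaster assumed that making two new single bonds would release much energy. It inferred that the transition state should come early on the path, with both new contacts still long.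

The geometry is the natural place to start, and at the saddle point the reacting atoms form a ring of five atoms. On the carbon side, the optimised structure has C1-C8 measuring 2.24 Å at the transition state. The forecast of 2.20 Å for C1-C8 is 0.04 Å shorter than the calculated value and counts as a hit. On the nitrogen side, the same structure has N3-C5 measuring 2.54 Å. For this second distance, the forecast of 2.60 Å for N3-C5 is 0.06 Å longer than the calculated value and counts as a hit.

The height of the saddle point is the next question, and it needs a convention: barriers are counted from the complex of the two partners; unless something else is named they are given in electronic energy, in the gas phase, at ωB97M-V/def2-TZVP//B3LYP-D3(BJ)/def2-SVP. With that fixed, the calculation gives a 14.9 kcal/mol barrier in electronic energy above the complex of the two partners at ωB97M-V/def2-TZVP//B3LYP-D3(BJ)/def2-SVP in the gas phase. As to the climb, the blind forecast of 11.5 kcal/mol for the barrier in electronic energy above the complex of the two partners at ωB97M-V/def2-TZVP//B3LYP-D3(BJ)/def2-SVP in the gas phase lies 3.4 kcal/mol under the calculated value. The other end of the path is described by a reaction energy of -59.6 kcal/mol in electronic energy between the minima at the two ends of the path at ωB97M-V/def2-TZVP//B3LYP-D3(BJ)/def2-SVP in the gas phase.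

What remains is the position of the saddle point between the two ends, which is read from bond orders; by bond order is meant the Wiberg bond order in the IAO basis, by charge the IAO charge, at B3LYP-D3(BJ)/def2-SVP. For the carbon-carbon contact, C1-C8 has covered 29% of the way to its product bond order at the transition state. For the nitrogen-carbon contact, N3-C5 has covered 17% of the way to its product bond order. Over both contacts, the two forming bonds have made 23% of their change in bond order on average. The calculation further finds that along the path the bonds change in one stage. Regarding the place of the saddle point on the path, the blind forecast that the transition state would be early holds: the transition state is early.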